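As a bench chemist, I start with what hangs on the atoms that react. In `Clc1ccc([C:9]#[N+:8][S-:6])cc1`, C9 carries a chlorophenyl ring and is triple-bonded to N8, which in turn carries S6; N8 has a formal plus charge and S6 a formal minus. In `C[Se][CH:2]=[CH2:5]`, C2 carries a methylselenyl group and one hydrogen, while C5 is a plain methylene end.

The step as drawn is `Clc1ccc([C:9]#[N+:8][S-:6])cc1.C[Se][CH:2]=[CH2:5]>>C[Se][C@@H:2]1[C:9](c2ccc(Cl)cc2)=[N:8][S:6][CH2:5]1`. The step drawn here, read from left to right, is a 1,3-dipolar cycloaddition of a nitrile sulfide to an alkene.

Two bonds form, C9-C2 and S6-C5. The C2-C5 double bond drops to a single bond, and C9-N8, triple on the left, is drawn double on the right. The carbon bearing selenium ends up directly beside the carbon bearing the chlorophenyl ring, and the methylene end ends up on sulfur. The product is a five-membered ring with sulfur and nitrogen side by side.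

The calculation located the saddle point and the minima on both sides at B3LYP-D3(BJ)/def2-SVP in the gas phase, and every other level here is a single point on those geometries. How high is the barrier for these two partners, what energy does the whole step release, and how far do those numbers differ from level to level on the same structures?

Unless something else is named, an energy here is an electronic energy at B3LYP-D3(BJ)/def2-SVP in the gas phase, and a barrier is counted from the separated molecules. The optimised structures give a barrier in electronic energy above the separated molecules at B3LYP-D3(BJ)/def2-SVP in the gas phase that comes to 4.3 kcal/mol. The whole step comes out as a reaction energy of -46.9 kcal/mol in electronic energy between the separate, relaxed molecules of the two sides at B3LYP-D3(BJ)/def2-SVP in the gas phase.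

Now keep the method and swap the basis set. Next comes a barrier in electronic energy above the separated molecules at B3LYP-D3(BJ)/def2-TZVP//B3LYP-D3(BJ)/def2-SVP in the gas phase that comes to 7.3 kcal/mol. For the whole step the calculation has a reaction energy of -43.2 kcal/mol in electronic energy between the separate, relaxed molecules of the two sides at B3LYP-D3(BJ)/def2-TZVP//B3LYP-D3(BJ)/def2-SVP in the gas phase. Going from B3LYP-D3(BJ)/def2-SVP to B3LYP-D3(BJ)/def2-TZVP//B3LYP-D3(BJ)/def2-SVP, in electronic energy in the gas phase, raises the barrier, counted from the separated molecules, by 2.9 kcal/mol.

What does the same saddle point give with yet another basis set and the dispersion term left off? The answer is a barrier in electronic energy above the separated molecules at B3LYP/6-31G(d)//B3LYP-D3(BJ)/def2-SVP in the gas phase that comes to 15.8 kcal/mol. The two ends of the step are then separated by a reaction energy of -36.6 kcal/mol in electronic energy between the separate, relaxed molecules of the two sides at B3LYP/6-31G(d)//B3LYP-D3(BJ)/def2-SVP in the gas phase. Going from B3LYP-D3(BJ)/def2-SVP to B3LYP/6-31G(d)//B3LYP-D3(BJ)/def2-SVP, in electronic energy in the gas phase, raises the barrier, counted from the separated molecules, by 11.5 kcal/mol.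

Two other methods remain, both on the basis set of the second level above. What number does each put on this barrier? The calculation arrives at a barrier in electronic energy above the separated molecules at PBE0-D3(BJ)/def2-TZVP//B3LYP-D3(BJ)/def2-SVP in the gas phase that comes to 6.4 kcal/mol. Beside it stands a reaction energy of -53.4 kcal/mol in electronic energy between the separate, relaxed molecules of the two sides at PBE0-D3(BJ)/def2-TZVP//B3LYP-D3(BJ)/def2-SVP in the gas phase. Going from B3LYP-D3(BJ)/def2-SVP to PBE0-D3(BJ)/def2-TZVP//B3LYP-D3(BJ)/def2-SVP, in electronic energy in the gas phase, raises the barrier, counted from the separated molecules, by 2.1 kcal/mol.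

The last method on these structures yields a barrier in electronic energy above the separated molecules at ωB97M-V/def2-TZVP//B3LYP-D3(BJ)/def2-SVP in the gas phase that comes to 8.9 kcal/mol. Its figure for the whole step is a reaction energy of -53.7 kcal/mol in electronic energy between the separate, relaxed molecules of the two sides at ωB97M-V/def2-TZVP//B3LYP-D3(BJ)/def2-SVP in the gas phase. Going from B3LYP-D3(BJ)/def2-SVP to ωB97M-V/def2-TZVP//B3LYP-D3(BJ)/def2-SVP, in electronic energy in the gas phase, raises the barrier, counted from the separated molecules, by 4.6 kcal/mol.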